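`C[C:2]1=[CH:5]C[CH:9]=[CH:7]1.FC(F)(F)[CH:4]=[O:6]`

Which bonds does the step below form, which does it change, and what sits at its reacting atoms? A methyl group sits on C2 of the ring in `C[C:2]1=[CH:5]C[CH:9]=[CH:7]1`, next to the reacting carbon C5, and a trifluoromethyl group sits on the reacting carbon C4 of `FC(F)(F)[CH:4]=[O:6]`; the product side shows `C[C:2]1=[CH:7][C@H:9]2C[C@@H:5]1[C@@H:4](C(F)(F)F)[O:6]2`. The step drawn here, read from left to right, is a hetero-Diels-Alder reaction of a diene with a heterodienophile. The diene is a five-membered ring in which C5-C2 and C7-C9 are the double bonds, C2-C7 is the single bond between them, and a methylene group links C5 to C9. Each of C5, C7 and C9 carries one hydrogen. In the heterodienophile, C4 also carries one hydrogen, and O6 is bonded to C4 alone. On the product side, C5-C4 forms and C9-O6 forms. C5-C2, C7-C9 and C4-O6 each drops to a single bond, and C2-C7 rises to a double bond. C4 now carries its hydrogen, the trifluoromethyl group, C5 and O6. The product is bicyclic: C5 and C9 are its bridgeheads, joined by the methylene group, by C2 and C7, and by C4 and O6. The drawing fixes the configuration at C5, C9 and C4. The geometries come from B3LYP-D3(BJ)/def2-SVP and stay the same at both levels; by reaction energy is meant the difference between the separate, relaxed molecules of the two sides; the comparison is of electronic energies in the gas phase. This step's reaction energy is -13.3 kcal/mol at B3LYP/def2-SVP and -20.6 kcal/mol at B3LYP-D3(BJ)/def2-SVP: the reaction energy shifts by -7.3 kcal/mol. Among the 648 steps counted for this class, the median shift is -6.7 kcal/mol, with eight of ten between -8.3 kcal/mol and -5.1 kcal/mol; among those counted, this step lies inside that span. Given a further step of the class, the estimate of the reaction energy at B3LYP-D3(BJ)/def2-SVP is the value at B3LYP/def2-SVP less 6.7 kcal/mol, with a margin of 1.6 kcal/mol (how far that span reaches from its median); such a margin covers the move from one level to the other and says nothing of the error left at the second. Applied to this step, the rule turns -13.3 kcal/mol into -20.0 kcal/mol (less 6.7 kcal/mol); the calculation at B3LYP-D3(BJ)/def2-SVP has -20.6 kcal/mol, 0.6 kcal/mol away, inside the margin.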